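Notes to self on `C[N:6]=[CH2:2].O=[N:9][NH2:1]>>C[N:6]([N:9]=O)[CH2:2][NH2:1]`. The forecaster thought at once of a four-centre addition, and it reasoned that a ring of four reacting atoms should be an unfavourable arrangement. The forecaster concluded that the barrier would be high. Against that, the forecaster argued that the methyl group on N6 and the nitroso group on N1 would give some stabilisation, and it held that this should keep the barrier from being extreme.

What the drawings show, before any number. The reactants are `C[N:6]=[CH2:2]` and `O=[N:9][NH2:1]`, and the product is the single molecule `C[N:6]([N:9]=O)[CH2:2][NH2:1]`. C2-N1 forms. N6-N9 forms. N1-N9 breaks. C2-N6 is drawn double in the reactant and single in the product, so it drops to a single bond. The atoms C2, N6, N9 and N1 make up the ring of four.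

On the geometry, the forecaster reasoned that the amino nitrogen would be a weakened nucleophile because its lone pair should be partly shared with the nitroso group. The forecaster judged the imine carbon to be a reasonable electrophile. It expected the new carbon-nitrogen bond to be partly made at the saddle point, and it expected the nitrogen-nitrogen bond of the nitrosamine to be stretched but still present. The forecaster thought that bond making and bond breaking would both be at a middling stage, and it concluded that the transition state should be central.

Now the calculation, geometry ahead of energies. At the saddle point the calculation gives 1.96 Å for C2-N1 and 2.12 Å for N6-N9 and 1.89 Å for N1-N9 at the transition state. A note on definitions for what comes next: bond orders are Wiberg bond orders in the IAO basis and charges are IAO charges, at B3LYP-D3(BJ)/def2-SVP on the data set's geometries. In the ring the calculation finds a bond order of 0.44 for C2-N1 at the transition state, a bond order of 0.34 for N6-N9 and a bond order of 0.63 for N1-N9. The former double bond shows a bond order of 1.49 for C2-N6. On how far each has come: C2-N1 has made 43% of its change in bond order, and N6-N9 has made 26% of its change in bond order. For the breaking bond, N1-N9 has made 53% of its change in bond order. Averaged, the three forming and breaking bonds have made 41% of their change in bond order on average. The calculation also gives a synchronicity of 0.82 at the transition state. The charges it finds are a charge of -0.52 e on N1 at the transition state and a charge of 0.19 e on N9.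

Convention for the energies: unless something else is named, an energy here is an electronic energy at B3LYP-D3/TZVP in the gas phase, and a barrier is counted from the separate reactants, each as the data set optimised it on its own. The energies are the RGD1 data set's own, at B3LYP-D3/TZVP; the set assigned the saddle point to this reaction with a trained classifier and reports no path followed from it at a DFT level; bond orders and charges are ours, at B3LYP-D3(BJ)/def2-SVP on the data set's geometries. The calculation gives a 41.6 kcal/mol barrier in electronic energy at B3LYP-D3/TZVP in the gas phase (above the separate reactants, each as the data set optimised it on its own). Between the two sides it gives a reaction energy of -21.7 kcal/mol in electronic energy at B3LYP-D3/TZVP in the gas phase (between the molecules of the two sides, each as the data set optimised it on its own). For the way back it gives a reverse barrier of 63.4 kcal/mol in electronic energy at B3LYP-D3/TZVP in the gas phase (above the product as the data set optimised it on its own).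

Verdicts, item by item. On the height of the climb: the blind forecast of 32.0 kcal/mol for the barrier in electronic energy at B3LYP-D3/TZVP in the gas phase (above the separate reactants, each as the data set optimised it on its own) came out 9.6 kcal/mol too low. On the new carbon-nitrogen bond: the blind forecast of 1.95 Å for C2-N1 at the transition state came out 0.01 Å too short, which counts as a hit. On the breaking nitrogen-nitrogen bond: the forecast of 1.75 Å for N1-N9 came out 0.14 Å too short, which counts as a hit. On the look of the saddle point: the blind forecast that the transition state would be central holds: this is a central transition state. A second calculation, at the more reliable ωB97M-V/def2-TZVP//B3LYP-D3(BJ)/def2-SVP and with each molecule at its lowest located minimum, gives this step a forward barrier of 48.9 kcal/mol.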